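Student: Which bonds change when this nitrile ylide meets this alkyne, and what does the path look like?

Tutor: Let us start at the reactant end, where every bond stands as drawn in the two partners, the ylide `c1ccc([C:4]#[N+:5][CH2-:7])cc1` and the alkyne `Fc1c(F)c(F)c([C:3]#[CH:6])c(F)c1F`. In the ylide, C4 carries a phenyl ring and is joined by a triple bond to N5, and N5 is joined to the methylene end C7. Formal charges sit on two atoms: plus on N5, minus on C7. In the alkyne, C3 carries a benzene ring with five fluorine atoms, and a triple bond joins C3 to C6, which holds one hydrogen. Read along the ylide, the reacting atoms run C4, N5, C7; read along the alkyne, they run C3, C6.

The whole step as drawn is `c1ccc([C:4]#[N+:5][CH2-:7])cc1.Fc1c(F)c(F)c([C:3]#[CH:6])c(F)c1F>>Fc1c(F)c(F)c([C:3]2=[CH:6][C:4](c3ccccc3)=[N:5][CH2:7]2)c(F)c1F`. As drawn, from left to right, this step is a 1,3-dipolar cycloaddition of a nitrile ylide to an alkyne.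

On the right-hand side the two partners have become one molecule. Its new ring has five atoms, four carbons and one nitrogen. Reading the atoms around that ring gives the structural part of your answer: two bonds form, C4-C6 and C7-C3. C6-C3 is drawn triple in the alkyne and double on the right-hand side, and C4-N5 likewise goes from triple to double. C4 keeps its phenyl ring, and C3 keeps its fluorinated ring.

The rest of your question belongs to the path, and the path needs two conventions. Here energies are given in electronic energy at B3LYP-D3(BJ)/def2-SVP in the gas phase, unless something else is named, and a barrier is counted from the complex of the two partners. Also, by bond order is meant the Wiberg bond order in the IAO basis, by charge the IAO charge.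

With these in hand, look at the carbon atoms that must meet, C4 with C6 and C7 with C3. 2% into the stretch of the path in which the bonds change, the electronic energy at B3LYP-D3(BJ)/def2-SVP in the gas phase stands at 10.1 kcal/mol above the complex of the two partners; C4-C6 is 2.65 Å long (bond order 0.08), C7-C3 is 3.12 Å long (0.04).

Where does the transition state lie? The transition state comes at 31% of the stretch of the path in which the bonds change.

How high is the climb to it? The calculation has a barrier of 12.1 kcal/mol in electronic energy above the complex of the two partners at B3LYP-D3(BJ)/def2-SVP in the gas phase. Right beside it stands a barrier of 13.6 kcal/mol in electronic energy above the complex of the two partners at ωB97M-V/def2-TZVP//B3LYP-D3(BJ)/def2-SVP in the gas phase.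

How far have the two forming bonds come there? The two forming bonds have made 18% of their change in bond order at the transition state, on average: by that measure (under 40% early, over 60% late) it is early; where it lies on the way, in per cent of the stretch, is another measure. Along the path the bonds change in one stage.

Now come back to C4-C6 and C7-C3, the two bonds of the new ring. 97% into the stretch of the path in which the bonds change, the electronic energy at B3LYP-D3(BJ)/def2-SVP in the gas phase stands at 59.2 kcal/mol below the complex of the two partners; C4-C6 is 1.59 Å long (bond order 1.03), C7-C3 is 1.66 Å long (0.93). At 97% of that stretch the path is not yet at its end: the energy there lies 26.8 kcal/mol above the minimum at the product end of the path. The calculation finds a reaction energy in electronic energy between the minima at the two ends of the path at B3LYP-D3(BJ)/def2-SVP in the gas phase that comes to -86.0 kcal/mol.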